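I start at the reactant end of the path, with two separate molecules and every bond as drawn. The step, from left to right: `CCC/[C:4](C)=[S+:7]/[O-:1].FC(F)(F)[C:6]#[CH:8]>>CCC[C@@:4]1(C)[S:7][O:1][CH:8]=[C:6]1C(F)(F)F`. As drawn, from left to right, this step is a 1,3-dipolar cycloaddition of a sulfine (a thiocarbonyl oxide) to an alkyne.

I read the left side. The sulfine holds a chain of three atoms, C4, S7 and O1. C4 is double-bonded to S7, and S7 is bonded to O1. S7 carries the formal positive charge, O1 the formal negative one. C4 also bears a methyl group and a propyl group. In the alkyne, C6 and C8 share the triple bond. C6 bears the trifluoromethyl group, and C8 bears the hydrogen.

Now the right side. I walk round the ring: C4, S7, O1, C8, C6, and back to C4. That makes five atoms. C4 meets C6, the carbon with the trifluoromethyl group. O1 meets C8, the carbon with the hydrogen. So two bonds form: C4-C6 and O1-C8. C4-S7 drops to a single bond. C6-C8 is drawn as a double bond in the ring. S7 stays bonded to both C4 and O1. C4 now has four different neighbours: S7, C6, the methyl group and the propyl group.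

I want numbers for the path now, and I fix the terms. Unless something else is named, an energy here is an electronic energy at B3LYP-D3(BJ)/def2-SVP in the gas phase, and a barrier is counted from the complex of the two partners. By bond order is meant the Wiberg bond order in the IAO basis, by charge the IAO charge.

My eyes go to two pairs of atoms, C4 with C6 and O1 with C8. 25% into the stretch of the path in which the bonds change, the electronic energy at B3LYP-D3(BJ)/def2-SVP in the gas phase stands at 16.3 kcal/mol above the complex of the two partners; C4-C6 is 2.53 Å long (bond order 0.14), O1-C8 is 2.14 Å long (0.23).

Where does the transition state lie? The transition state lies at 37% of the stretch of the path in which the bonds change. Judged by how far the bond changes have come, the transition state is early.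

How high is that saddle point? The calculation gives a barrier of 18.1 kcal/mol in electronic energy above the complex of the two partners at B3LYP-D3(BJ)/def2-SVP in the gas phase. Next to it I set a barrier of 25.4 kcal/mol in electronic energy above the complex of the two partners at ωB97M-V/def2-TZVP//B3LYP-D3(BJ)/def2-SVP in the gas phase.

Do C4-C6 and O1-C8 change together, or one after the other? Along the path the bonds change in one stage. C4-C6 reaches half of its change at 53% of the stretch of the path in which the bonds change, and O1-C8 reaches half of its change at 49% of that stretch.

I turn again to C4 with C6, and to O1 with C8. 97% into the stretch of the path in which the bonds change, the electronic energy at B3LYP-D3(BJ)/def2-SVP in the gas phase stands at 36.5 kcal/mol below the complex of the two partners; C4-C6 is 1.68 Å long (bond order 0.92), O1-C8 is 1.37 Å long (1.08). At 97% of that stretch the path is not yet at its end: the energy there lies 21.9 kcal/mol above the minimum at the product end of the path. The step has a reaction energy in electronic energy between the minima at the two ends of the path at B3LYP-D3(BJ)/def2-SVP in the gas phase that comes to -58.4 kcal/mol. A basis as small as def2-SVP describes oxidised sulfur poorly. With the geometries unchanged, a better level, ωB97M-V/def2-TZVP, gives this step a reaction energy of -49.1 kcal/mol.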